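What the forecaster could see was the drawn reaction, the list of bonds that change, the level and the medium. What it could not see was any number from the calculation. The drawn reaction is `C/[C:4](=[N:2]/O)[CH2:6][O:3][CH3:1]>>[O:3]=[CH2:1].C[C:4]([NH:2]O)=[CH2:6]`. C1 is the methyl carbon of an ether and carries H1. Its oxygen, O3, is bonded to C6, and C6 is bonded to C4, the carbon of the oxime. H1 moves from C1 to N2: the N2-H1 bond forms while C1-H1 breaks, and O3-C6 breaks too. C1-O3 rises to a double bond and leaves as formaldehyde, C6-C4 rises to a double bond, and C4-N2 drops to a single bond. The reacting atoms H1, C1, O3, C6, C4 and N2 form a ring of six atoms at the transition state.

The forecaster reasoned that H1 had little help from polarization on an ether carbon that it mistakenly took to be unactivated, though this C-H is α to oxygen. It reasoned that the oxime nitrogen was only a modest base. The forecaster judged the driving force to be weak, since the new hydroxylamine product was a less stable tautomer than the oxime. From these points it expected a thermally demanding step. C1-H1 should be stretched, with H1 roughly midway between C1 and N2. O3-C6 should be elongated as well, with carbonyl character on C1 and double-bond character between C4 and C6 developing along with it. The forecaster assumed that the energetics were close to balanced and that both breaking bonds were only partly severed. It concluded that the transition state would stand centrally between the two ends.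

Now to what the calculation holds for this step. Energies are given in electronic energy at ωB97M-V/def2-TZVP//B3LYP-D3(BJ)/def2-SVP in the gas phase, unless something else is named, and a barrier is counted from the minimum at the reactant end of the path. The calculation puts the climb at a barrier of 64.3 kcal/mol in electronic energy above the minimum at the reactant end of the path at ωB97M-V/def2-TZVP//B3LYP-D3(BJ)/def2-SVP in the gas phase. The blind forecast of 48.0 kcal/mol for the barrier in electronic energy above the minimum at the reactant end of the path at ωB97M-V/def2-TZVP//B3LYP-D3(BJ)/def2-SVP in the gas phase was 16.3 kcal/mol too low. The step as a whole comes with a 15.1 kcal/mol reaction energy in electronic energy between the minima at the two ends of the path at ωB97M-V/def2-TZVP//B3LYP-D3(BJ)/def2-SVP in the gas phase. At this level and between these minima, the step lies further uphill than the near balance that the forecaster assumed.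

Next come the distances. Take C1-H1 here. The optimised path runs from a C1-H1 distance of 1.11 Å at the reactant end of the path to a C1-H1 distance of 1.35 Å at the transition state. The forecast of 1.35 Å for C1-H1 was exactly right, which counts as a hit. On the nitrogen side, the same hydrogen shows an N2-H1 distance of 1.34 Å, and the path ends with an N2-H1 distance of 1.02 Å at the product end of the path. The ether bond opens from an O3-C6 distance of 1.41 Å at the reactant end of the path to an O3-C6 distance of 2.03 Å at the transition state. The forecast of 1.95 Å for O3-C6 was 0.08 Å too short, which counts as a hit.

Now for the electrons: by bond order is meant the Wiberg bond order in the IAO basis, by charge the IAO charge, at B3LYP-D3(BJ)/def2-SVP. The three bonds that form or break show a bond order of 0.43 for N2-H1 at the transition state, a bond order of 0.46 for C1-H1 and a bond order of 0.37 for O3-C6. The bonds between the heavy atoms of the ring carry a bond order of 1.41 for C1-O3, a bond order of 1.46 for C6-C4 and a bond order of 1.32 for C4-N2. N2-H1 stands at 50% of its change in bond order, and C1-H1 stands at 51% of its change in bond order. C1-H1 and N2-H1 are about equally far along at the transition state. O3-C6 stands at 61% of its change in bond order at the transition state. On average the three forming and breaking bonds stand at 54% of their change in bond order.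

The motion over the top comes as a single imaginary frequency of 1389i cm-1. Of the stretching of the three forming and breaking bonds in the imaginary mode, C1-H1 makes up 50%. Of the stretching of the three forming and breaking bonds in the imaginary mode, N2-H1 makes up 49%. Of the stretching of the three forming and breaking bonds in the imaginary mode, O3-C6 makes up 1%. Along the path the bonds change in one stage. The blind forecast that the transition state would be central holds: the saddle point is central.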